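The question is which bonds change in `C[NH:1]O.[H]/N=[CH:5]\[C:7](=C)C>>[H]/N=[CH:5]\[N:1](C)O.C=[CH:7]C`, and what two calculations on one set of geometries give for the barrier of this step. Sorted by what happens to the bonds, this step stands with steps that start from two molecules, from a public data set, recomputed alike, in which likewise a carbon-hydrogen bond forms, a carbon-nitrogen bond forms, a carbon-carbon bond breaks and a hydrogen-nitrogen bond breaks. The sorting looks at the changing bonds and at which of them share an atom, at nothing beyond in the molecules; the members hold up to 10 non-hydrogen atoms.

Two bonds have to be made and two broken: H1-C7 forms, N1-C5 forms, N1-H1 breaks, C7-C5 breaks. One reactant is a hydroxylamine with a methyl group on nitrogen: N1 carries that methyl group, a hydroxyl group and H1. The other reactant is an imine. Its carbon, C5, has a double bond to the imine nitrogen, one hydrogen and a single bond to C7, and the imine nitrogen bears one hydrogen. C7 is an alkene carbon with a double bond to a terminal methylene carbon and a methyl group beside its bond to C5, and it bears no hydrogen. At the saddle point the reacting atoms N1, H1, C7 and C5 form a ring of four atoms. N1-C5 is the new bond of a formamidine: C5 now bears N1 in the place of C7, and N1 bears C5, the methyl group and the hydroxyl group. H1-C7 is the new bond of propene, where C7 now bears the former H1 in the place of C5.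

Electronic energies in the gas phase, barriers from the separated molecules; both levels on geometries from B3LYP-D3(BJ)/def2-SVP. The barrier of this step: 75.1 kcal/mol at B3LYP/def2-SVP; 68.8 kcal/mol at B3LYP-D3(BJ)/def2-SVP; the move, -6.3 kcal/mol. Among the 90 steps of its class computed alike the median move is -6.2 kcal/mol; between -7.7 kcal/mol and -4.5 kcal/mol lie eight of ten: this step lies inside that span. For a next step computed alike expect the barrier at B3LYP-D3(BJ)/def2-SVP within 1.7 kcal/mol of its barrier at B3LYP/def2-SVP plus the class's median: in the class itself that held for eight of ten or more of the steps. With nothing added this step's barriers at B3LYP/def2-SVP and at B3LYP-D3(BJ)/def2-SVP lie 6.3 kcal/mol apart; adding the median gives 68.9 kcal/mol and leaves 0.1 kcal/mol: within the allowance. This step is one of the 90 steps counted.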